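What happens when this peracid meets this alkene, and in what sequence do the bonds change?

Let us start with the drawing: `COc1cccc([CH:9]=[CH2:3])c1.FC(F)(F)[C:6](=[O:2])[O:7][OH:5]>>COc1cccc([C@H:9]2[CH2:3][O:5]2)c1.FC(F)(F)[C:6]([OH:2])=[O:7]`. C9 carries the aryl ring, and that ring also bears a methoxy group. C3 is the methylene end of the double bond. In the other partner, C6 carries the trifluoromethyl group and the carbonyl oxygen O2, while O7 links C6 to O5, and O5 holds H5. As drawn, from left to right, this step is an epoxidation of an alkene by a peracid (the Prilezhaev reaction). Reading across the arrow, C3-O5, C9-O5 and H5-O2 form, while O5-H5 and O5-O7 break.

From these groups the forecaster reasoned that the trifluoromethyl group should make O5 a strong electrophile and O5-O7 weak. The forecaster expected the aryl ring and its methoxy group to make the alkene electron-rich, but was mistaken about the methoxy group, which is meta to the alkene and cannot donate to it by resonance. On the forecaster's premise, such a pairing should push the barrier down. A rich alkene and a strong oxidant should also bring the transition state on early. The forecaster reasoned that H5-O2 should tighten before O5-H5 loosens. Two stages through a single transition state should result: oxygen transfer with cleavage of O5-O7, then the proton relay to O2.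

Now to the calculation. The setting, unless another is named: electronic energy, B3LYP-D3(BJ)/def2-SVP, the gas phase, with a barrier measured from the complex of the two partners. Bond orders are Wiberg bond orders in the IAO basis. The atoms to watch are O5, C3 and C9: the point at 3% of the stretch of the path in which the bonds change has an electronic energy at B3LYP-D3(BJ)/def2-SVP in the gas phase of 12.2 kcal/mol above the complex of the two partners, with 2.33 Å for C3-O5 (bond order 0.09), 2.63 Å for C9-O5 (0.05), 1.90 Å for H5-O2 (0.06), 0.99 Å for O5-H5 (0.78), 1.53 Å for O5-O7 (0.86).

Where does the transition state lie? The transition state is reached at 20% of the stretch of the path in which the bonds change. The blind forecast that the transition state would be early holds: judged by how far the bond changes have come at the transition state, 20% on average (under 40% early, over 60% late), the transition state is early; the per cent of the stretch says where it lies on the way, which is another measure.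

How high is that climb? One calculated answer is a barrier that comes to 24.7 kcal/mol in electronic energy above the complex of the two partners at ωB97M-V/def2-TZVP//B3LYP-D3(BJ)/def2-SVP in the gas phase. The path itself has a barrier that comes to 16.7 kcal/mol in electronic energy above the complex of the two partners at B3LYP-D3(BJ)/def2-SVP in the gas phase. The blind forecast of 11.0 kcal/mol for the barrier in electronic energy above the complex of the two partners at B3LYP-D3(BJ)/def2-SVP in the gas phase was 5.7 kcal/mol too low.

Do the bonds change together or one after the other? Along the path O5-O7 changes before O5-H5, and along the path C9-O5 lags behind C3-O5. For the two carbon-oxygen bonds, C3-O5 reaches half of its change at 29% of the stretch of the path in which the bonds change, and C9-O5 reaches half of its change at 75% of that stretch. Concerning H5, the blind forecast that H5-O2 would change before O5-H5 along the path does not hold: along the path H5-O2 and O5-H5 change together. H5-O2 reaches half of its change at 91% of the stretch of the path in which the bonds change, and O5-H5 reaches half of its change at 92% of that stretch.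

The blind forecast that the path would run in two stages holds: the path runs in two stages through a single transition state, with no minimum between them.

The atom to look at now is H5, between O5 and O2: the point at 100% of the stretch of the path in which the bonds change has an electronic energy at B3LYP-D3(BJ)/def2-SVP in the gas phase of 31.9 kcal/mol below the complex of the two partners, with 1.42 Å for C3-O5 (bond order 0.95), 1.68 Å for C9-O5 (0.76), 1.05 Å for H5-O2 (0.64), 1.54 Å for O5-H5 (0.20), 2.55 Å for O5-O7 (0.01). The path goes on beyond the point at 100% of that stretch: the energy there is still 24.0 kcal/mol above the minimum at the product end of the path. The calculation gives a reaction energy of -55.9 kcal/mol in electronic energy between the minima at the two ends of the path at B3LYP-D3(BJ)/def2-SVP in the gas phase.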